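Which groups sit on or next to the reacting atoms of `C1C[N+:4]([O-:3])=[CH:1]C1.C/[CH:5]=[CH:7]/C>>C[C@@H:5]1[C@@H:1]2CCC[N:4]2[O:3][C@H:7]1C`?

As drawn, from left to right, this step is a 1,3-dipolar cycloaddition of a nitrone to an alkene.

In the nitrone `[O-:3][N+:4]1=[CH:1]CCC1`, C1 carries one hydrogen and a ring methylene group and is double-bonded to N4. N4 bears the formal positive charge, a further ring methylene group and O3, and O3 bears the formal negative charge. This ring has five atoms: C1, N4 and three methylene carbons. In the alkene `C/[CH:5]=[CH:7]/C`, C5 and C7 each carry one hydrogen and one methyl group, and the two methyl groups stand trans across the double bond.

Which bonds change? Two bonds form, C1-C5 and O3-C7. C1-N4 drops to a single bond, and C5-C7 drops to a single bond.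

What does the product look like? In `C[C@H:5]1[C@H:7](C)[O:3][N:4]2CCC[C@@H:1]12` the formal charges are gone, and N4 is a neutral nitrogen bonded to O3, C1 and a ring methylene carbon. A new five-membered ring runs through C1, C5, C7, O3 and N4, and it shares the C1-N4 bond with the ring of the nitrone. C1, C5 and C7 are stereocentres, each drawn with a defined configuration.

The structures are the gas-phase ones throughout, and a solvent model is laid on them in single-point calculations; every barrier here is an electronic energy at B3LYP-D3(BJ)/def2-SVP; every barrier is taken from the separated molecules. This step's barrier is 12.7 kcal/mol in a conductor-like polarizable continuum model of acetonitrile and 12.8 kcal/mol in the SMD (solvation model based on density) continuum model of acetonitrile: a change of +0.1 kcal/mol. Taking the 513 counted steps of the class together, the same change of model shifts the barrier by -0.6 kcal/mol in the median, and by -1.0 kcal/mol to -0.1 kcal/mol in eight of ten; this step is one of the counted; it lies above that span. Turning to a further step of this class, the class's rule gives that step's barrier in the SMD model of acetonitrile as the one in the conductor-like model of acetonitrile less 0.6 kcal/mol; the margin that goes with the estimate is 0.5 kcal/mol, the span's greatest distance from the median; what the margin covers is the shift's spread among the counted steps, not a model's error; more than half of the median shift is margin here (0.5 kcal/mol of 0.6 kcal/mol): the direction carries to a further step, the size much less so. Worked through for this step, 12.7 kcal/mol less 0.6 kcal/mol equals 12.1 kcal/mol; the barrier computed in the SMD model of acetonitrile is 12.8 kcal/mol; the gap, 0.7 kcal/mol, lies outside the margin; without the 0.6 kcal/mol of the rule the gap is 0.1 kcal/mol, the smaller of the two: here the 0.6 kcal/mol takes the estimate further off.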